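The forecaster's first thought concerned the acetyl carbon of the cation in this drawing: `CC(C)(O)[C@H](Cc1cc(C(=O)CCc2ccc(O)cc2)c(O)cc1O)[OH:3].CN(C)c1cc[n+:5]([C:7](C)=O)cc1.CC(C)C(=O)[O-:8]>>CC(C)(O)[C@H](Cc1cc(C(=O)CCc2ccc(O)cc2)c(O)cc1O)[O:3][C:7](C)=O.CC(C)C(=O)[OH:8].CN(C)c1cc[n:5]cc1`. The forecaster was given the structures, the bonds that change, the method and the questions, but no number. The step is an acyl transfer from an acyl pyridinium ion to an alcohol, with a carboxylate taking the proton.

What has to be known here? How high does the barrier lie, how far apart do O3 and C7 lie at the saddle point, and how far apart do O3 and H3 lie there?

The forecaster reasoned that C7 would be highly electrophilic. It reasoned that the alcohol would become a much better nucleophile with its proton pulled by a bare carboxylate. Against that, the reactants were expected to lie as a tightly bound ion pair, and reorganising it should offset part of the reactivity. The forecaster thought that the neighbouring tertiary carbinol carbon and the benzylic arm should raise the barrier, while the adjacent hydroxyl group might help. The forecaster inferred a single figure for the barrier from these opposing effects.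

What of O3-C7? The forecaster expected that bond to be long against a finished ester bond, because C7 would be pyramidalising and the carbonyl oxygen taking up charge. And O3-H3? The forecaster argued that an alkoxide-like oxygen would be more basic than a carboxylate. It reasoned that H3 would therefore stay fairly close to O3 until the bond to C7 had formed substantially, and that the carboxylate's strong hold on the proton would stretch O3-H3 markedly. The forecaster pictured H3 shared between O3 and O8, leaning towards O3.

Energies and structures were computed with the neural network potential OrbMol v2. The potential was built to copy ωB97M-V with def2-TZVPD. A small network trained on related steps at the potential's target DFT level corrected each electronic energy. Barriers count from the minimum at the start of the path, in gas-phase electronic energy; at the reactant end the molecules lie together as one complex.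

How high does the barrier lie, then? The calculation puts this step at a barrier that comes to 10.2 kcal/mol: the blind forecast of 11.0 kcal/mol for the barrier turned out 0.8 kcal/mol too high. For the whole step there is a reaction energy of -9.9 kcal/mol, between the path's two minima, the products staying together as one complex. A single conformer and arrangement of the partners was followed, and a lower one may exist.

Now the bonds. Bond orders are Wiberg's, by GFN2-xTB. The optimised transition state has O3-C7 measuring 1.88 Å in the transition state: the guess of 1.75 Å for O3-C7 proved 0.13 Å too short. The ester of the product has O3-C7 of length 1.36 Å at the product end of the path.

How far has C7-N5 stretched? The reactant has C7-N5 of length 1.47 Å at the path's start, and the transition state has C7-N5 measuring 1.54 Å at the saddle. That structure also carries a bond order of 0.40 for O3-C7 and a bond order of 0.80 for C7-N5.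

How close does H3 lie to O8? The transition state shows H3-O8 measuring 1.11 Å at the transition state and a bond order of 0.58 for H3-O8. The product has H3-O8 measuring 0.98 Å in the path's last minimum.

What is left of O3-H3? The transition state shows a bond order of 0.25 for O3-H3. The reactant has O3-H3 of length 1.00 Å at the start of the path. The saddle point has O3-H3 measuring 1.34 Å in the transition state: the forecast of 1.20 Å for O3-H3 came out 0.14 Å too short. H3 lies nearer O8 at this saddle, so the guess that it would lean towards O3 did not hold. The electronic energies include no zero-point energy, and a hydrogen moves in this step. The path ends with the pyridine off the carbon, and a shallow adduct in between cannot be ruled out at the reference level.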